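`COc1ccc([C:8]#[N+:7][CH2-:9])cc1.NC(=O)[CH:5]=[CH2:6]`

Two bonds to make, C8-C6 and C9-C5, and none to break, in `COc1ccc([C:8]#[N+:7][CH2-:9])cc1.NC(=O)[CH:5]=[CH2:6]>>COc1ccc([C:8]2=[N:7][CH2:9][C@H:5](C(N)=O)[CH2:6]2)cc1`. As drawn, from left to right, this step is a 1,3-dipolar cycloaddition of a nitrile ylide to an alkene.

Start with the ylide, a chain of three reacting atoms: C8, N7, C9. C8 carries the aryl ring, a benzene ring with a methoxy group para to the point of attachment, and it has no hydrogen. N7 is the central atom of the chain, drawn with the positive charge and triply bonded to C8. C9 is a methylene end with two hydrogens, drawn with the negative charge.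

The alkene partner is acrylamide. C6 is its unsubstituted methylene end, with two hydrogens. C5 holds one hydrogen and the primary amide group, joined through the carbonyl carbon. The amide group and the methoxy group stay as drawn throughout.

The pairing matters for the notes: aryl-bearing C8 joins methylene C6, and methylene C9 joins amide-bearing C5. C6-C5 drops to a single bond. The carbon-nitrogen triple bond of the ylide is drawn as a carbon-nitrogen double bond in the product, and the formal charges on N7 and C9 are gone, leaving a neutral molecule.

What is new in the product is a five-membered cyclic imine, with the ring running C8, N7, C9, C5, C6. C8 now bears the aryl ring and the double bond to N7. C5 is a stereocentre, drawn as one configuration, with the amide group and one hydrogen.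

Gas phase, electronic energies, barriers from the complex of the two partners; the geometries come from B3LYP-D3(BJ)/def2-SVP. At M06-2X/def2-TZVP the saddle point lies 0.8 kcal/mol below the separated molecules and above the complex to which they first bind, 3.9 kcal/mol below them: the barriers here count from that complex. From M06-2X/def2-TZVP to ωB97M-V/def2-TZVP this step's barrier goes from 3.1 kcal/mol to 3.2 kcal/mol: by +0.1 kcal/mol. Among the 193 steps of its class computed alike the median move is 0.0 kcal/mol; between -0.3 kcal/mol and +0.5 kcal/mol lie eight of ten: this step lies inside that span. Between M06-2X/def2-TZVP and ωB97M-V/def2-TZVP the class's median move is small, 0.0 kcal/mol: on a next step of this class computed alike it is the allowance that counts: 0.5 kcal/mol around the barrier at M06-2X/def2-TZVP with the median added, as in eight of ten or more of these steps. For this step too the sum came within the allowance: 3.1 kcal/mol, 0.1 kcal/mol from its barrier at ωB97M-V/def2-TZVP; without the median added the miss is 0.1 kcal/mol; this step is one of the 193 steps counted.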